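`C/[CH:10]=[CH:1]/CC#N.Fc1cc(F)cc([C:8](=[O:2])[O:4][OH:5])c1`

C10 carries a methyl group, and C1 carries a methylene group that bears a cyano group; C10 and C1 share the double bond. In the other partner, O5 bears H5 and is joined to O4, O4 is bonded to the carbonyl carbon C8, and C8 is attached to a ring with two fluorine atoms. The reaction as drawn is `C/[CH:10]=[CH:1]/CC#N.Fc1cc(F)cc([C:8](=[O:2])[O:4][OH:5])c1>>C[C@@H:10]1[C@@H:1](CC#N)[O:5]1.Fc1cc(F)cc([C:8]([OH:2])=[O:4])c1`. As drawn, from left to right, this step is an epoxidation of an alkene by a peracid (the Prilezhaev reaction).

What has to change? C10-O5, C1-O5 and H5-O2 form; O5-H5 and O5-O4 break. C10-C1 drops to a single bond, C8-O2 drops to a single bond, and O4-C8 rises to a double bond.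

How hard should that be? The forecaster reasoned that alkyl substitution would enrich the alkene in electrons and lower the barrier. It expected the nearby cyano group to offset part of that donation. The forecaster reasoned that the two fluorine atoms would make the peroxy oxygen more electrophilic. The forecaster expected the electron-poor acid and the mildly deactivated alkene to roughly balance.

And the energy of the whole step? The forecaster reasoned that two strong carbon-oxygen sigma bonds would replace a weak peroxide bond and a carbon-carbon pi bond. It expected the three-membered ring to take back part of that gain. The forecaster expected a net release of energy.

The terms of the count come next: here the level is ωB97M-V/def2-TZVP//B3LYP-D3(BJ)/def2-SVP in the gas phase, energies are told in electronic energy and a barrier is measured from the separated molecules, save where something else is named.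

How high, then, is the climb? The calculation finds a barrier of 21.8 kcal/mol in electronic energy above the separated molecules at ωB97M-V/def2-TZVP//B3LYP-D3(BJ)/def2-SVP in the gas phase. Concerning that height, the blind forecast of 14.0 kcal/mol for the barrier in electronic energy above the separated molecules at ωB97M-V/def2-TZVP//B3LYP-D3(BJ)/def2-SVP in the gas phase turned out 7.8 kcal/mol too low.

But above what? A second starting point gives a barrier of 25.7 kcal/mol in electronic energy above the complex of the two partners at ωB97M-V/def2-TZVP//B3LYP-D3(BJ)/def2-SVP in the gas phase. How far apart do the two zeros lie at the geometry's own level? Counted from the complex of the two partners the barrier in electronic energy at B3LYP-D3(BJ)/def2-SVP in the gas phase is 6.2 kcal/mol higher than counted from the separated molecules. One caution: in a basis of this size each partner borrows the other's basis functions once the two are close, which lowers the complex and the transition state by a few kcal/mol against the separated molecules (basis-set superposition).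

What happens when the structures stay and the functional changes? Level after level on the same structures (the saddle point and the minima on both sides, from B3LYP-D3(BJ)/def2-SVP), the barrier in electronic energy above the separated molecules in the gas phase reads 10.8 kcal/mol at B3LYP-D3(BJ)/def2-SVP, 26.1 kcal/mol at M06-2X/def2-TZVP, 15.9 kcal/mol at PBE0-D3(BJ)/def2-TZVP, 20.4 kcal/mol at ωB97X-D/def2-SVP and 21.8 kcal/mol at ωB97M-V/def2-TZVP. How far does each level move the count? Set against B3LYP-D3(BJ)/def2-SVP, PBE0-D3(BJ)/def2-TZVP//B3LYP-D3(BJ)/def2-SVP raises the barrier, counted from the separated molecules, by 5.1 kcal/mol; both barriers are in electronic energy in the gas phase. The next level needs the same check. Set against B3LYP-D3(BJ)/def2-SVP, ωB97X-D/def2-SVP//B3LYP-D3(BJ)/def2-SVP raises the barrier, counted from the separated molecules, by 9.6 kcal/mol; both barriers are in electronic energy in the gas phase. The last needs it too. Set against B3LYP-D3(BJ)/def2-SVP, M06-2X/def2-TZVP//B3LYP-D3(BJ)/def2-SVP raises the barrier, counted from the separated molecules, by 15.3 kcal/mol; both barriers are in electronic energy in the gas phase.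

Does a surrounding medium move the count? With the first continuum, the barrier, counted from the separated molecules, falls by 1.1 kcal/mol on the way from the gas phase into a conductor-like polarizable continuum model of toluene, at B3LYP-D3(BJ)/def2-SVP, in electronic energy. With a second model of the same solvent, the barrier, counted from the separated molecules, moves by 0.4 kcal/mol on the way from the gas phase into the SMD (solvation model based on density) continuum model of toluene, at B3LYP-D3(BJ)/def2-SVP, in electronic energy: the two values count as about the same. Another solvent brings two answers of its own. In its first model, the barrier, counted from the separated molecules, falls by 2.1 kcal/mol on the way from the gas phase into a conductor-like polarizable continuum model of acetonitrile, at B3LYP-D3(BJ)/def2-SVP, in electronic energy. In its second model, the barrier, counted from the separated molecules, falls by 1.6 kcal/mol on the way from the gas phase into the SMD (solvation model based on density) continuum model of acetonitrile, at B3LYP-D3(BJ)/def2-SVP, in electronic energy.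

Where does the step lead? The path's two ends lie at a reaction energy of -59.2 kcal/mol in electronic energy between the minima at the two ends of the path at ωB97M-V/def2-TZVP//B3LYP-D3(BJ)/def2-SVP in the gas phase. The geometry's own level has a reaction energy of -59.3 kcal/mol in electronic energy between the minima at the two ends of the path at B3LYP-D3(BJ)/def2-SVP in the gas phase. The separate molecules come to a reaction energy of -52.6 kcal/mol in electronic energy between the separate, relaxed molecules of the two sides at ωB97M-V/def2-TZVP//B3LYP-D3(BJ)/def2-SVP in the gas phase. For the energy of the whole step, the blind forecast of -50.0 kcal/mol for the reaction energy in electronic energy between the separate, relaxed molecules of the two sides at ωB97M-V/def2-TZVP//B3LYP-D3(BJ)/def2-SVP in the gas phase turned out 2.6 kcal/mol too high.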